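I have a step whose barrier comes from two kinds of calculation on the same geometries: how far apart do the two stand, and what do I allow for on a next step of its class?

Take the drawing and look at what sits on the reacting atoms: `C[C:9](=[S:2])[O:1][c:7]1ccccc1-c1cc(F)cc(F)c1>>C[C:9]([S:2][c:7]1ccccc1-c1cc(F)cc(F)c1)=[O:1]`. As drawn, from left to right, this step is a 1,3 shift of an aryl group from oxygen to sulfur in O-aryl thiono compounds.

In the reactant, C9 is a thiocarbonyl carbon with three neighbours: a methyl group, S2 through a double bond and O1 through a single bond. S2 is a terminal atom, bonded to C9 alone. O1 is the bridge of the molecule, with C9 on one side and the ring carbon C7 on the other. C7 belongs to a six-membered benzene ring and bears no hydrogen: its neighbours are O1 and two ring carbons. One of those ring carbons carries a second benzene ring. That second ring has two fluorine atoms, each meta to the bond between the rings.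

The product is told by what is new in it. C7-S2 forms and C7-O1 breaks, O1-C9 rises to a double bond, and C9-S2 drops to a single bond. S2 now bears C9 and C7, and O1 is a terminal carbonyl oxygen on C9.

Geometries from B3LYP-D3(BJ)/def2-SVP; on them electronic energies in the gas phase, barriers from the reactant at its lowest located minimum. -2.1 kcal/mol: by so much this step's barrier moves from B3LYP-D3(BJ)/def2-SVP, 41.8 kcal/mol, to B3LYP-D3(BJ)/def2-TZVP, 39.7 kcal/mol. The moves of 253 steps computed alike in its class have the median -2.3 kcal/mol; the middle eight tenths reach from -2.5 kcal/mol to -1.9 kcal/mol: this step lies inside that span. To estimate the barrier at B3LYP-D3(BJ)/def2-TZVP of a next step computed alike, take its barrier at B3LYP-D3(BJ)/def2-SVP, add the median of the class and keep 0.4 kcal/mol as allowance; eight of ten or more of the counted steps lay inside. Before anything is added, this step's two barriers stand 2.1 kcal/mol apart; the sum with the median, 39.5 kcal/mol, is 0.2 kcal/mol off, within the allowance. This step is itself among the 253 steps counted.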